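Notes to self on the azide and acrylamide step. Which groups sit on the reacting atoms can be read straight off the drawing: `N#CC[N:6]=[N+:9]=[N-:5].NC(=O)[CH:2]=[CH2:8]>>N#CC[N:6]1[N:9]=[N:5][CH2:8][C@H:2]1C(N)=O`. On the azide side, N6 carries a cyanomethyl group, so one methylene carbon stands between N6 and the cyano group. N9 is the central nitrogen, with the formal plus charge, and N5 is the terminal nitrogen, with the formal minus charge and no substituent. On the alkene side, C2 is the carbon that carries the amide group and one hydrogen, and C8 is the unsubstituted methylene end. So each molecule brings one substituted end and one bare end.

Which ends meet? The product drawing answers that: N6 is bonded to C2, and N5 is bonded to C8. Two bonds form, N6-C2 and N5-C8, in the same step. They close a five-membered ring of N6, N9, N5, C8 and C2. The cyanomethyl group stays on N6 and the amide group stays on C2, so the two substituents stand on adjacent ring atoms, and C2 is now a stereocentre, drawn with one configuration. The cyano group and the amide carbonyl are drawn unchanged. N9-N5 is drawn as a double bond on both sides of the arrow, and the formal charges on N9 and N5 are gone from the product as drawn.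

At the saddle point the reacting atoms form a ring of five atoms, and the amide carbonyl is s-trans to the reacting C2-C8 double bond. How high is the barrier to reach it, and how far does that number differ from one setting to the next?

Each number in a solvent rests on single points at the gas-phase geometries, in electronic energy at B3LYP-D3(BJ)/def2-SVP, and is set against the gas phase; the barrier is counted from the complex of the two partners; up to 0.5 kcal/mol counts as about the same.

For this step the calculation finds a barrier of 20.7 kcal/mol in the gas phase.

With the conductor-like model, acetonitrile lowers the barrier by 2.7 kcal/mol; toluene lowers it by 1.5 kcal/mol.

With SMD, acetonitrile lowers the barrier by 3.7 kcal/mol; toluene lowers it by 2.4 kcal/mol.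

The two continuum models part most for acetonitrile: SMD gives a barrier 1.0 kcal/mol lower than the conductor-like model.

The charges are IAO charges.

The labelled atoms are the azide nitrogens N6, N9 and N5 and the alkene carbons C2 and C8: N6-C2 and N5-C8 form, while N6-N9 and C2-C8 each drop to a single bond.

The labelled atoms bear 0.27 e less charge, whatever its sign, at the transition state than at the reactant end of the path.

In every 100 steps computed alike whose labelled atoms bear over 0.10 e less charge, signs aside, at the transition state, acetonitrile in the conductor-like model lowers the barrier in 31, raises it in 33 and leaves it about the same in 36: this step belongs to the 31 with the lower barrier; in SMD acetonitrile lowers this step's barrier.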